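What does this small open chain become, and how high is the barrier on the way there?

Begin with the drawing, `[H]/[N:4]=[CH:5]\[CH:1]=[C:8]=N>>N=[C:8]1[CH:1]2[NH:4][CH:5]12`: N4, C5 and C1 each carry one hydrogen, and C8 carries a doubly bonded terminal nitrogen with a hydrogen of its own. A carbon-carbon bond forms, a carbon-nitrogen bond forms, a carbon-carbon double bond becomes a single bond and a carbon-nitrogen double bond becomes a single bond: this step and the other members of its class, steps that start from one molecule, taken from a public data set and computed anew, share this pattern of bonds. For the class it counts which bonds change and which of them share an atom, nothing else in the molecule; no member has more than 9 non-hydrogen atoms.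

The reactant is a chain with five non-hydrogen atoms and no ring, running N4, C5, C1, C8 and then the terminal nitrogen. N4 is double-bonded to C5, a single bond joins C5 to C1, and C1 is double-bonded to C8, which stands between two double bonds. C5 and C8 are each joined to C1, and C1 and N4 are each joined to C5, so each new bond spans one atom of the chain. Two bonds form, C5-C8 and C1-N4. C1-C8 drops to a single bond, and C5-N4 drops to a single bond. At the saddle point the reacting atoms C1, C8, C5 and N4 form a ring of four atoms. The product holds two new three-membered rings, one of C1, N4 and C5 and the other of C1, C5 and C8, and they share C1 and C5. N4 now bears two ring bonds and its hydrogen, C1 and C5 each bear three ring bonds and a hydrogen, and C8 bears two ring bonds and the doubly bonded nitrogen.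

Geometries from B3LYP-D3(BJ)/def2-SVP; on them electronic energies in the gas phase, barriers from the minimum at the reactant end of the path. From B3LYP-D3(BJ)/def2-SVP to ωB97M-V/def2-TZVP this step's barrier goes from 80.5 kcal/mol to 80.0 kcal/mol: by -0.5 kcal/mol. That move has a median of -2.8 kcal/mol in its class (91 steps computed alike) and runs from -6.6 kcal/mol to +1.3 kcal/mol in eight of ten: this step lies inside that span. A median move of -2.8 kcal/mol is less than the scatter around it: the allowance counts for more than the median; take the barrier at B3LYP-D3(BJ)/def2-SVP of a next step computed alike and add the median of its class; the barrier at ωB97M-V/def2-TZVP should lie within 4.1 kcal/mol of that: the sum lay that near in eight of ten or more of the steps counted. Taken as it is, this step's barrier at B3LYP-D3(BJ)/def2-SVP misses the one at ωB97M-V/def2-TZVP by 0.5 kcal/mol; with the median added the sum reads 77.7 kcal/mol and misses by 2.3 kcal/mol: within the allowance; on this step the median added makes the miss larger, not smaller. This step is one of the 91 steps counted.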